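The reactant is a five-membered ring holding two neighbouring nitrogens, one of them doubly bonded to a methyl-bearing carbon, the other carrying a hydrogen and joined to a carbon with a hydroxyl group; a methylene closes the ring. The whole step reads `C[C:4]1=[N:3][NH:7][CH:1]([OH:2])C1>>C[C@:4]1([OH:2])C[CH-:1][NH+:7]=[N:3]1`. The hydroxyl group crosses the ring: C1-O2 breaks and C4-O2 forms.

The IAO charges on the labelled atoms, at B3LYP-D3(BJ)/def2-SVP, in e, each at the reactant end of the path, at the transition state and at the product end: C1 0.19, 0.03, -0.17; O2 -0.55, -0.76, -0.54; C4 0.12, 0.26, 0.32; N3 -0.19, -0.30, -0.38; N7 -0.28, -0.06, 0.02.

O2 is the oxygen of the hydroxyl group, and it keeps its hydrogen on both sides of the drawing. In the calculation, at the transition state O2 is more negative than at the reactant end of the path, by 0.21 e, and than at the product end, by 0.22 e. N7 is the ring nitrogen that bears a hydrogen; it sits between C1 and the other nitrogen, and the product drawing gives it a formal positive charge. For this atom the computed charges show that on the way to the transition state N7 has become more positive by 0.22 e: the largest such shift among the labelled atoms.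

The Wiberg bond orders (IAO basis, at B3LYP-D3(BJ)/def2-SVP) of the bonds that change, again at the reactant end of the path, the transition state and the product end: C4-O2 0.00, 0.31, 0.93; C1-O2 0.95, 0.26, 0.01; C1-N7 1.00, 1.50, 1.46; C4-N3 1.81, 1.52, 1.01. In the drawing N3-N7 also changes, from single to double, while C1-N7 is drawn single on both sides and changes only in its computed order.

C1 is the ring carbon from which the hydroxyl group departs, and C4 is the methyl-bearing carbon that receives it. Between these two carbon-oxygen bonds, of the bonds that form or break, C1-O2, which breaks, has come furthest at the transition state, 74% of its change in bond order, and C4-O2, which forms, least, 33%.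

The transition state has a single imaginary frequency of 421i cm-1; of the stretching of the two forming and breaking bonds in that mode C4-O2 makes up the largest share, 61%.

The Wiberg orders of an atom's own changing bonds, summed at the reactant end of the path, then at the transition state, then at the product end: O2 (C4-O2 and C1-O2): 0.95, 0.57, 0.94, with its lowest value at the transition state.

Lowest at the transition state, by 0.10 or more against both ends, in 95, neither lowest nor highest by that much in 5, highest in 0: that is how the sum of the orders of an atom's changing bonds stands in every 100 labelled atoms, in the steps computed for this set as this one was, that have two or more such bonds and are more negative at the transition state than at either end of the path; O2 is among the 95 with the lowest sum at the transition state.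

For the passage of the hydroxyl group from C1 to C4 the calculation gives a 63.7 kcal/mol barrier in electronic energy above the minimum at the reactant end of the path at ωB97M-V/def2-TZVP//B3LYP-D3(BJ)/def2-SVP in the gas phase.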